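`O=C1CC/[N+:4](=[CH:9]\C2CC2)[N-:3]1.C[CH:5]=[O:7]`

Notes to self on this step, for later. C9 carries a cyclopropyl group and one hydrogen, and it is double-bonded to N4, the ring nitrogen with the formal plus charge. N3, next to N4 in the ring, has the formal minus charge and is also bonded to the ring carbonyl carbon. That ring has five atoms: N3, N4, two methylene carbons and the carbonyl carbon. On the other partner, C5 carries a methyl group and one hydrogen and is double-bonded to O7.

The whole step as drawn: `O=C1CC/[N+:4](=[CH:9]\C2CC2)[N-:3]1.C[CH:5]=[O:7]>>C[C@H:5]1[C@@H:9](C2CC2)[N:4]2CCC(=O)[N:3]2[O:7]1`.

Reading across the arrow: C9-C5 forms and N3-O7 forms. C9-N4 drops to a single bond, and C5-O7 drops to a single bond. A second ring closes through N3, N4, C9, C5 and O7, and the two rings share both nitrogens. The methyl group stays on C5 and the cyclopropyl group stays on C9.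

The step drawn here, read from left to right, is a 1,3-dipolar cycloaddition of an azomethine imine to a carbonyl group. This way round is one of two ways in which these two partners could add; calculation alone does not settle which way such partners take in an experiment.

The saddle point and the minima on both sides were optimised at B3LYP-D3(BJ)/def2-SVP, and every other level here is a single point on those geometries. How high is the barrier at each level? How far does each of the others stand from the geometry's own level?

For the conventions: the level is B3LYP-D3(BJ)/def2-SVP in the gas phase, the energies are given in electronic energy and a barrier is counted from the separated molecules, unless something else is named. The transition state computed for this step is the endo one. The geometry's own level comes first, with a barrier of 20.0 kcal/mol in electronic energy above the separated molecules at B3LYP-D3(BJ)/def2-SVP in the gas phase. The first single point gives a barrier of 27.3 kcal/mol in electronic energy above the separated molecules at B3LYP/6-31G(d)//B3LYP-D3(BJ)/def2-SVP in the gas phase. The second gives a barrier of 28.1 kcal/mol in electronic energy above the separated molecules at B3LYP/def2-SVP//B3LYP-D3(BJ)/def2-SVP in the gas phase. The third gives a barrier of 17.5 kcal/mol in electronic energy above the separated molecules at PBE0-D3(BJ)/def2-SVP//B3LYP-D3(BJ)/def2-SVP in the gas phase.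

Now the two sides of the arrow, in the same order of levels. The geometry's own level has a reaction energy that comes to 13.1 kcal/mol in electronic energy between the separate, relaxed molecules of the two sides at B3LYP-D3(BJ)/def2-SVP in the gas phase. The first single point has a reaction energy that comes to 20.4 kcal/mol in electronic energy between the separate, relaxed molecules of the two sides at B3LYP/6-31G(d)//B3LYP-D3(BJ)/def2-SVP in the gas phase. The second has a reaction energy that comes to 20.5 kcal/mol in electronic energy between the separate, relaxed molecules of the two sides at B3LYP/def2-SVP//B3LYP-D3(BJ)/def2-SVP in the gas phase. The third has a reaction energy that comes to 5.8 kcal/mol in electronic energy between the separate, relaxed molecules of the two sides at PBE0-D3(BJ)/def2-SVP//B3LYP-D3(BJ)/def2-SVP in the gas phase.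

Back to the barrier, and the shifts against the geometry's own level. In electronic energy in the gas phase, the change from B3LYP-D3(BJ)/def2-SVP to B3LYP/6-31G(d)//B3LYP-D3(BJ)/def2-SVP raises the barrier, counted from the separated molecules, by 7.3 kcal/mol. As for the dispersion term on its own, at B3LYP-D3(BJ)/def2-SVP, in electronic energy, the D3(BJ) dispersion term lowers the barrier, counted from the separated molecules, by 8.1 kcal/mol. And for the remaining single point, in electronic energy in the gas phase, the change from B3LYP-D3(BJ)/def2-SVP to PBE0-D3(BJ)/def2-SVP//B3LYP-D3(BJ)/def2-SVP lowers the barrier, counted from the separated molecules, by 2.5 kcal/mol.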